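Let us start with what is drawn on the board: `O=c1o[cH:8][cH:6][cH:2][c:5]1C(F)(F)F.C1CC1[C:1]#[CH:3]>>O=C1O[C@H:8]2[CH:6]=[CH:2][C@:5]1(C(F)(F)F)[CH:3]=[C:1]2C1CC1`. The partner ring in the second member is `O=c1o[cH:8][cH:6][cH:2][c:5]1F`, and the alkyne stays the same. C5 carries the trifluoromethyl group in one member and fluorine in the other. Its ring neighbours are C2 and the carbonyl carbon. C8, at the opposite end of the reacting ring, carries a hydrogen and the ring oxygen. On the alkyne, C3 carries a hydrogen and C1 the cyclopropyl group. Two bonds form, C5-C3 and C8-C1. The change sits directly on an atom that gains a bond. In the drawn product C2-C6 stands as a double bond, C5-C2 and C6-C8 stand as single bonds, and C1-C3 has gone from a triple to a double bond.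

From the structures alone, what should this swap do? The forecaster reasoned that the ring would act as an electron-poor diene toward a weakly donating alkyne. It expected the trifluoromethyl group to make C5 more electrophilic and to pull down the acceptor orbital of the ring. It expected the fluoro group to do less of this, with its lone pairs donating back into the ring. It also expected some penalty from the size of the trifluoromethyl group at a quaternary C5, but it judged that the electronic activation should outweigh that penalty. The forecaster concluded that the trifluoromethyl member would have the lower barrier, and it named a figure for the gap.

Barriers are counted from the separated molecules; unless something else is named they are given in electronic energy, in the gas phase, at ωB97M-V/def2-TZVP//B3LYP-D3(BJ)/def2-SVP. On the order of the pair, the blind forecast that the trifluoromethyl member would have the lower barrier does not hold: the barrier in electronic energy above the separated molecules at ωB97M-V/def2-TZVP//B3LYP-D3(BJ)/def2-SVP in the gas phase for the trifluoromethyl member, 22.4 kcal/mol, is higher than that for the fluoro member, 21.3 kcal/mol. The blind forecast of 2.0 kcal/mol for the gap by which the trifluoromethyl member would lie below the other, both barriers taken in electronic energy above the separated molecules at ωB97M-V/def2-TZVP//B3LYP-D3(BJ)/def2-SVP in the gas phase, came out 3.1 kcal/mol too large. Side by side, the barrier in electronic energy above the separated molecules at ωB97M-V/def2-TZVP//B3LYP-D3(BJ)/def2-SVP in the gas phase of the fluoro member lies 1.1 kcal/mol below that of the trifluoromethyl member.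

Now to the saddle points, one bond at a time. The varied group stands on C5. The next distance to ask about is C5-C3. C5-C3 at the transition state of the trifluoromethyl member, 2.24 Å, is longer than that bond at the transition state of the fluoro member, 2.17 Å. Across the ring, at C8, C8-C1 at the transition state of the trifluoromethyl member, 2.19 Å, is shorter than that bond at the transition state of the fluoro member, 2.24 Å. Within the trifluoromethyl member, C5-C3 at the transition state of the trifluoromethyl member, 2.24 Å, is longer than C8-C1, 2.19 Å. Within the fluoro member, C8-C1 at the transition state of the fluoro member, 2.24 Å, is longer than C5-C3, 2.17 Å.

By bond order is meant the Wiberg bond order in the IAO basis, at B3LYP-D3(BJ)/def2-SVP. On that measure, C8-C1 and C5-C3 are about equally far along at the transition state of the trifluoromethyl member. Across the pair, the two members are about the same in the share of its change in bond order that C5-C3 has made and the share of its change in bond order that C8-C1 has made, all at the transition state. On the position along the path, the transition state is early in both members.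

Where does the step end? The reaction energy in electronic energy between the separate, relaxed molecules of the two sides at ωB97M-V/def2-TZVP//B3LYP-D3(BJ)/def2-SVP in the gas phase for the trifluoromethyl member, -40.3 kcal/mol, and that for the fluoro member, -40.7 kcal/mol, are about the same.

And the C5-C3 distance at the transition state: does it go along with the barrier in this pair?

In this pair the lower barrier in electronic energy above the separated molecules at ωB97M-V/def2-TZVP//B3LYP-D3(BJ)/def2-SVP in the gas phase goes with the shorter C5-C3 distance at the transition state.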